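`CC(C)[N:4]=[N+:1]=[N-:9].CCO[C:8](C)=[CH2:3]`

What does exchanging the isopropyl group on N4 of the azide for a methoxymethyl group do to the barrier and the transition state of its cycloaddition to the enol ether `C=C(C)OCC`?

The isopropyl reaction as drawn is `CC(C)[N:4]=[N+:1]=[N-:9].CCO[C:8](C)=[CH2:3]>>CCO[C@@:8]1(C)[N:9]=[N:1][N:4](C(C)C)[CH2:3]1`, and the methoxymethyl member uses the azide `COC[N:4]=[N+:1]=[N-:9]` in its place. The varied group sits directly on N4, an atom that gains a bond. The isopropyl group joins N4 through a branched carbon. The methoxymethyl group joins it through a methylene carbon, with the oxygen one carbon away from N4. On the other partner, C8 carries the ethoxy and methyl groups, and C3 is a methylene end. As drawn, N4-C3 and N9-C8 form, while N4-N1 and C3-C8 drop to single bonds, and a five-membered ring closes.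

The forecaster reasoned that the azide would be the electron acceptor in this pairing, with a better acceptor giving a lower barrier. The forecaster expected the branched isopropyl group to donate density to N4 and to raise the accepting orbital. It also thought that this group would stand in the way of the forming bond at N4. The forecaster argued that the oxygen of the methoxymethyl group would pull density from the azide and lower the accepting orbital. The slender methylene of that group should leave the approach to N4 open. The forecaster concluded that the methoxymethyl member should have the lower barrier. It reasoned that the pull of the oxygen would weaken across the one carbon. It expected a gap in favour of the methoxymethyl member all the same.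

Here the level is ωB97M-V/def2-TZVP//B3LYP-D3(BJ)/def2-SVP in the gas phase, energies are told in electronic energy and a barrier is measured from the separated molecules, save where something else is named. On the direction of the effect, the blind forecast that the methoxymethyl member would have the lower barrier does not hold: the barrier in electronic energy above the separated molecules at ωB97M-V/def2-TZVP//B3LYP-D3(BJ)/def2-SVP in the gas phase for the isopropyl member, 26.6 kcal/mol, is lower than that for the methoxymethyl member, 27.8 kcal/mol. In the calculation, the barrier in electronic energy above the separated molecules at ωB97M-V/def2-TZVP//B3LYP-D3(BJ)/def2-SVP in the gas phase of the isopropyl member lies 1.2 kcal/mol below that of the methoxymethyl member. For the size of the gap, the blind forecast of 1.5 kcal/mol for the gap by which the methoxymethyl member would lie below the other, both barriers taken in electronic energy above the separated molecules at ωB97M-V/def2-TZVP//B3LYP-D3(BJ)/def2-SVP in the gas phase, came out 2.7 kcal/mol too large.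

Now the transition states, where the reacting atoms form a ring of five atoms. The varied group stands on N4, and the bond to ask about is N4-C3, set beside its partner N9-C8. In the optimised structures, N9-C8 at the transition state of the isopropyl member, 2.16 Å, is longer than N4-C3, 2.12 Å, and N9-C8 at the transition state of the methoxymethyl member, 2.18 Å, is longer than N4-C3, 2.12 Å. The bond orders are of Wiberg's kind, in the IAO basis, at B3LYP-D3(BJ)/def2-SVP. Across the pair, the two members are about the same in the N4-C3 distance, the N9-C8 distance, the mean share of their change in bond order that the two forming bonds have made and the synchronicity, all at the transition state. As for the position on the path, the transition state is early in both members.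

The step ends at the products `CCO[C@]1(C)CN(C(C)C)N=N1` and `CCO[C@]1(C)CN(COC)N=N1`, and the reaction energy in electronic energy between the separate, relaxed molecules of the two sides at ωB97M-V/def2-TZVP//B3LYP-D3(BJ)/def2-SVP in the gas phase for the isopropyl member, -27.3 kcal/mol, is higher than that for the methoxymethyl member, -30.2 kcal/mol. As a last comparison, the barrier in electronic energy above the separated molecules at B3LYP-D3(BJ)/def2-SVP in the gas phase for the methoxymethyl member, 19.5 kcal/mol, and that for the isopropyl member, 19.8 kcal/mol, are about the same.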